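Which groups sit on the reacting atoms, and which next to them, in `c1cc(C2CCC2)c[c:4]([N+:3]#[C-:6])c1>>c1cc(C2CCC2)c[c:4]([C:6]#[N:3])c1`?

As drawn, from left to right, this step is a rearrangement of an isocyanide to a nitrile.

What does the reactant `[C-:6]#[N+:3][c:4]1cccc(C2CCC2)c1` carry? Its core is a benzene ring. A cyclobutyl group, a four-membered carbon ring, is attached to this core through one of its carbons. The ring carbon C4 bears the isocyano group. The two substituents stand meta to each other, with a single ring carbon bearing hydrogen between them. Both ring neighbours of C4 carry hydrogen, and neither carries a substituent.

How are the reacting atoms linked? C4 is singly bonded to N3, and N3 is triply bonded to the terminal carbon C6. Nitrogen thus stands in the middle of the chain and bears a formal positive charge. C6 bears a formal negative charge and carries no further substituent. The three neighbours of C4 are two ring carbons and N3.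

Which bonds change? Two bonds change, both at C4: C4-C6 forms and C4-N3 breaks. The triple bond joining N3 and C6 is drawn on both sides of the arrow.

What is new in the product `[N:3]#[C:6][c:4]1cccc(C2CCC2)c1`? C4 now bears C6, and N3 is the terminal atom. The two atoms make up a cyano group, and it carries no formal charges.

What lies outside the change? The cyclobutyl group and the ring carbons other than C4 keep their bonds as drawn in both structures, and the two substituents remain meta to each other.

Both barriers count from the reactant at its lowest located minimum, at B3LYP-D3(BJ)/def2-SVP in the gas phase, with geometries and harmonic frequencies of that level; in this class one molecule passes through the saddle point.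

Zero-point energy is what a molecule's vibrations keep at absolute zero; a barrier takes in its change from starting point to saddle point.

This reaction's barrier: 42.1 kcal/mol in electronic energy, 40.5 kcal/mol with zero-point energy; the correction is -1.6 kcal/mol.

In the 192 reactions counted for this class the median correction is -1.6 kcal/mol, four in five from -1.8 kcal/mol to -1.6 kcal/mol.

Taking 1.6 kcal/mol off the electronic barrier of each of these reactions gave the one with zero-point energy to within 0.2 kcal/mol in at least four cases in five: the margin to keep.

For this reaction the median correction gives 40.5 kcal/mol, the computed barrier 40.5 kcal/mol: a gap of 0.0 kcal/mol, inside the margin.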